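Question: which molecules stand on each side of this step, which bonds between its labelled atoms are gone or changed on the product side, and how does the step stand in its class?

Answer: The reactant `CCC(C)(C)[c:1]1[n:5][s:8][c:7](=O)[o:3]1` carries on C1 a carbon that bears two methyl groups and an ethyl group, and on C7 a carbonyl oxygen outside the ring. The product side holds `CCC(C)(C)[C:1]#[N+:5][S-:8]` and `O=[C:7]=[O:3]`. As drawn, from left to right, this step is a loss of carbon dioxide from a 1,3,4-oxathiazol-2-one to a nitrile sulfide.

The reactant is a single five-membered ring. Its atoms run C1, N5, S8, C7, O3 and back to C1. Two bonds break: C1-O3 and S8-C7. These two breaks open the ring at two places and divide it into two fragments. One fragment holds C1, N5 and S8 with the alkyl group, and it is the open-chain nitrile sulfide. There C1-N5 rises to a triple bond, N5 carries a formal positive charge, and S8, bonded to N5 alone, carries a formal negative charge. The other fragment holds C7, O3 and the carbonyl oxygen, and it is carbon dioxide. There C7-O3 rises to a double bond. The product side has no bond between two atoms that were unbonded in the reactant.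

By reaction energy is meant the difference between the separate, relaxed molecules of the two sides; all energies are electronic energies in the gas phase; the two levels differ in how the energy is computed, not in the structures: the geometries are those of B3LYP-D3(BJ)/def2-SVP. At B3LYP-D3(BJ)/def2-SVP this step's reaction energy is 16.1 kcal/mol; at B3LYP-D3(BJ)/def2-TZVP it is 12.4 kcal/mol: a shift of -3.7 kcal/mol. In this class, with 261 steps counted, the median shift is -2.9 kcal/mol, with eight of ten between -3.2 kcal/mol and -2.2 kcal/mol; among those counted, this step lies under that span. As to a further step of the class, the estimate of the reaction energy at B3LYP-D3(BJ)/def2-TZVP is the value at B3LYP-D3(BJ)/def2-SVP less 2.9 kcal/mol, allowing 0.7 kcal/mol (how far that span reaches from its median); what the margin covers is the shift's spread among the counted steps, not the error of either level. On this step: 16.1 kcal/mol less 2.9 kcal/mol gives 13.2 kcal/mol, where B3LYP-D3(BJ)/def2-TZVP gives 12.4 kcal/mol; the two values lie 0.8 kcal/mol apart, outside the margin.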